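Both reactions join the same nitrone, `[O-][N+]1=CCCCC1`, to a terminal alkyne, and only the group on the alkyne differs. In the methoxycarbonyloxy member the alkyne is `C#CCOC(=O)OC`; in the 3-furyl member it is `C#CCc1ccoc1`. The reaction as drawn for the first of these is `C1CC[CH:2]=[N+:6]([O-:8])C1.COC(=O)OC[C:3]#[CH:7]>>COC(=O)OC[C:3]1=[CH:7][O:8][N:6]2CCCC[C@@H:2]21`, and the second is drawn alike as `C1CC[CH:2]=[N+:6]([O-:8])C1.c1cc(C[C:3]#[CH:7])co1>>c1cc(C[C:3]2=[CH:7][O:8][N:6]3CCCC[C@H:2]32)co1`. C2 is the nitrone carbon, O8 the nitrone oxygen, C3 the alkyne carbon that bears a methylene group and C7 the terminal alkyne carbon. C2-C3 forms and O8-C7 forms. The varied group sits on that methylene, one saturated carbon away from C3, and no atom that gains a bond carries it directly.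

From the structures one would expect that methylene to insulate both groups from the triple bond, and neither group should conjugate with the reacting pi system. The forecaster reasoned that the oxygen of the methoxycarbonyloxy group would pull a little density out of the alkyne through the methylene. It judged the furylmethyl group to be close to neutral, with little effect expected on the alkyne. The forecaster argued that this inductive pull should be small. The forecaster concluded that the two barriers would be the same, with a small residual difference favouring the methoxycarbonyloxy member.

The level is ωB97M-V/def2-TZVP//B3LYP-D3(BJ)/def2-SVP in the gas phase, the energies are given in electronic energy and a barrier is counted from the separated molecules, unless something else is named. The blind forecast that the two barriers would come out about the same does not hold: the barrier in electronic energy above the separated molecules at ωB97M-V/def2-TZVP//B3LYP-D3(BJ)/def2-SVP in the gas phase for the 3-furyl member, 13.4 kcal/mol, is higher than that for the methoxycarbonyloxy member, 8.1 kcal/mol. As to the size of the gap, the blind forecast of 0.7 kcal/mol for the gap between the two barriers in electronic energy above the separated molecules at ωB97M-V/def2-TZVP//B3LYP-D3(BJ)/def2-SVP in the gas phase came out 4.6 kcal/mol too small. Set side by side, the barrier in electronic energy above the separated molecules at ωB97M-V/def2-TZVP//B3LYP-D3(BJ)/def2-SVP in the gas phase of the 3-furyl member lies 5.3 kcal/mol above that of the methoxycarbonyloxy member. The barrier in electronic energy above the separated molecules at B3LYP-D3(BJ)/def2-SVP in the gas phase for the methoxycarbonyloxy member, 2.0 kcal/mol, is lower than that for the 3-furyl member, 8.2 kcal/mol.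

C3 carries the methylene with the varied group. The next bond to ask about is C2-C3. C2-C3 at the transition state of the 3-furyl member, 2.20 Å, is shorter than that bond at the transition state of the methoxycarbonyloxy member, 2.31 Å. Charges are IAO charges and bond orders are Wiberg bond orders in the IAO basis, at B3LYP-D3(BJ)/def2-SVP. The other forming bond comes next, and with it the charges at the nitrone end: the two members are about the same in the O8-C7 distance, the charge on C2 and the charge on O8, all at the transition state. At the alkyne carbons, the charge on C3 at the transition state of the methoxycarbonyloxy member, -0.15 e, is more negative than that at the transition state of the 3-furyl member, -0.11 e, and the charge on C7 at the transition state of the 3-furyl member, -0.16 e, is more negative than that at the transition state of the methoxycarbonyloxy member, -0.12 e. Within each member, O8-C7 and C2-C3 are about equally far along at the transition state of the methoxycarbonyloxy member, and C2-C3 and O8-C7 are about equally far along at the transition state of the 3-furyl member. The transition state is early in both members. At the product end of the step, the reaction energy in electronic energy between the separate, relaxed molecules of the two sides at ωB97M-V/def2-TZVP//B3LYP-D3(BJ)/def2-SVP in the gas phase for the 3-furyl member, -48.2 kcal/mol, is higher than that for the methoxycarbonyloxy member, -53.9 kcal/mol.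

Does the C2-C3 distance at the transition state go along with the barrier here? In this pair the lower barrier in electronic energy above the separated molecules at ωB97M-V/def2-TZVP//B3LYP-D3(BJ)/def2-SVP in the gas phase goes with the longer C2-C3 distance at the transition state.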